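In `C[C@:8]1(c2cccnc2)[CH2:3][O:6][C:9]1=O>>C[C:8](c1cccnc1)=[C:9]=O.[CH2:3]=[O:6]`, C8-C3 and O6-C9 are the bonds that break, while C8-C9 rises to a double bond and C3-O6 rises to a double bond. The step drawn here, read from left to right, is a [2+2] cycloreversion of a beta-lactone to a ketene and a carbonyl compound.

What stands on the left? One molecule, a four-membered cyclic ester. Its ring runs from C8 to C3, from C3 to O6, from O6 to C9 and from C9 back to C8, and C9 carries the carbonyl oxygen outside the ring.

What stands on the right? Two separate molecules: a ketene built on C8 and C9, and formaldehyde built on C3 and O6.

Does any bond join atoms that were apart on the left? None does: each double bond named above lies between atoms already bonded in the ring.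

What sits at the reacting atoms? C8 carries a methyl group and a pyridine ring, and the ring is attached through a carbon that has one further carbon between it and the ring nitrogen. C3 is a methylene carbon with two hydrogens. C8 is drawn as a stereocentre on the left, and in the ketene it has no stereo mark.

The geometries come from B3LYP-D3(BJ)/def2-SVP and stay the same at both levels; electronic energies in the gas phase are used throughout; reaction energies are differences between the separate, relaxed molecules of the two sides. For this step the calculation gives a reaction energy of 35.1 kcal/mol at B3LYP-D3(BJ)/def2-SVP and of 29.7 kcal/mol at B3LYP-D3(BJ)/def2-TZVP; that is a shift of -5.4 kcal/mol. Among the 167 steps counted for this class, shifts run from -7.3 kcal/mol to -5.4 kcal/mol in eight cases of ten, with a median of -5.9 kcal/mol; this step is among those counted and lies at the upper end of that span. For a further step of this class, its reaction energy at B3LYP-D3(BJ)/def2-SVP less 5.9 kcal/mol stands for the one at B3LYP-D3(BJ)/def2-TZVP, with a margin of 1.4 kcal/mol, as far as that span reaches from the median; what the margin covers is the shift's spread among the counted steps, not the error of either level. On this step: 35.1 kcal/mol less 5.9 kcal/mol gives 29.2 kcal/mol; the value computed at B3LYP-D3(BJ)/def2-TZVP is 29.7 kcal/mol; the difference, 0.5 kcal/mol, is inside the margin. On the same geometries the more reliable ωB97M-V/def2-TZVP gives this step a reaction energy of +37.5 kcal/mol.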